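`O[C:10]1=[CH:7][CH:6](O)[C:1](=[O:5])[CH:8]=[CH:2]1`

I start with the ring in which the bonds change: C1, C6, C7, C10, C2, C8. At the saddle point the reacting atoms form a ring of six atoms. The reactant is `O[C:10]1=[CH:7][CH:6](O)[C:1](=[O:5])[CH:8]=[CH:2]1`. C1 carries the carbonyl oxygen O5. C6 carries a hydroxyl group and sits between C1 and C7. C10 carries the other hydroxyl group.

Now I walk round. C6-C1 breaks. That opens the molecule. C6-C7 rises to a double bond. C10-C7 drops to a single bond. C10-C2 rises to a double bond. C8-C2 drops to a single bond. C1-C8 rises to a double bond. C1 keeps O5 and now holds two double bonds. The product is the open chain `O[C:10](=[CH:2]/[CH:8]=[C:1]=[O:5])/[CH:7]=[CH:6]\O`.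

One bond breaks and no new bond forms. What does that cost? How high is the climb, and where does the open chain end up against the reactant? And how much does the number move when the level changes while the structures stay as they are?

I fix the convention before any energy: barriers are counted from the minimum at the reactant end of the path; unless something else is named they are given in electronic energy, in the gas phase, at B3LYP-D3(BJ)/def2-SVP.

The step shows a barrier in electronic energy above the minimum at the reactant end of the path at B3LYP-D3(BJ)/def2-SVP in the gas phase that comes to 39.2 kcal/mol. For the open chain I note a reaction energy of 17.3 kcal/mol in electronic energy between the minima at the two ends of the path at B3LYP-D3(BJ)/def2-SVP in the gas phase.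

Next I take away the dispersion term and keep the basis set. Here the step has a barrier in electronic energy above the minimum at the reactant end of the path at B3LYP/def2-SVP//B3LYP-D3(BJ)/def2-SVP in the gas phase that comes to 40.0 kcal/mol. Against the starting value, in electronic energy in the gas phase, the change from B3LYP-D3(BJ)/def2-SVP to B3LYP/def2-SVP//B3LYP-D3(BJ)/def2-SVP moves the barrier, counted from the minimum at the reactant end of the path, by 0.8 kcal/mol, which counts as about the same. The product end comes with a reaction energy of 17.4 kcal/mol in electronic energy between the minima at the two ends of the path at B3LYP/def2-SVP//B3LYP-D3(BJ)/def2-SVP in the gas phase.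

Now another level, with another basis set. The single points yield a barrier in electronic energy above the minimum at the reactant end of the path at M06-2X/def2-TZVP//B3LYP-D3(BJ)/def2-SVP in the gas phase that comes to 43.5 kcal/mol. Set beside the geometry's own level, in electronic energy in the gas phase, the change from B3LYP-D3(BJ)/def2-SVP to M06-2X/def2-TZVP//B3LYP-D3(BJ)/def2-SVP raises the barrier, counted from the minimum at the reactant end of the path, by 4.3 kcal/mol. The chain sits at a reaction energy of 17.2 kcal/mol in electronic energy between the minima at the two ends of the path at M06-2X/def2-TZVP//B3LYP-D3(BJ)/def2-SVP in the gas phase.

One level remains. What does it say of the same saddle point? It returns a barrier in electronic energy above the minimum at the reactant end of the path at ωB97M-V/def2-TZVP//B3LYP-D3(BJ)/def2-SVP in the gas phase that comes to 45.4 kcal/mol. For the two ends of the path I get a reaction energy of 19.4 kcal/mol in electronic energy between the minima at the two ends of the path at ωB97M-V/def2-TZVP//B3LYP-D3(BJ)/def2-SVP in the gas phase. As for the shift, in electronic energy in the gas phase, the change from B3LYP-D3(BJ)/def2-SVP to ωB97M-V/def2-TZVP//B3LYP-D3(BJ)/def2-SVP raises the barrier, counted from the minimum at the reactant end of the path, by 6.2 kcal/mol.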